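`Cc1cn(-c2cccc(C(F)(F)F)c2)/[c:4](=[N:5]\[C:6]([N:2]([CH3:1])[CH3:7])=[O:3])s1`

I walk in from the far end. A trifluoromethyl group sits on a phenyl ring. That ring hangs on the nitrogen of a five-membered ring. The ring also holds a sulfur, a carbon bearing a methyl group, and C4. C4 is bonded to the ring sulfur and the ring nitrogen, and it carries N5 by a double bond. N5 leads to C6. C6 holds O3 by a double bond. C6 also holds N2. N2 carries the methyl groups C1 and C7. There it is, my moving part: C6-N2. What happens here is a rotation about the bond from carbon to nitrogen in a urea. I spin that bond and watch both ends. Geometries and energies stem from the neural network potential OrbMol v2.

The forecaster, holding only the drawing and the motion, reasoned that the lone pair on N2 fed the carbonyl and gave C6-N2 partial double-bond character. That donation looked weaker than in a simple amide, because the ring nitrogen and sulfur pushed density through C4 onto N5, and N5 passed it toward C6 and O3. N2 thus competed with an electron-rich neighbour, which pointed to a barrier of urea size, well below that of an ordinary amide. One methyl group was thought to crowd N5 in the start, twisting the dimethylamino group a little and raising the minimum relative to the saddle. At the saddle the forecaster pictured the methyl groups straddling the carbonyl plane, with N2 pyramidalized and its lone pair perpendicular to the carbonyl π system. The aryl group and the ring methyl seemed too remote to matter, and the path looked nearly degenerate, with C1 and C7 simply exchanged. From these reasons came one figure for the barrier and another for the axis, which was pictured as a nearly single bond at the saddle.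

Now I read the calculation. Values are gas-phase electronic energy, counted from the starting minimum. The path crosses a 17.1 kcal/mol barrier. The path was followed from one initial conformer. For the barrier the guess stood at 10.5 kcal/mol, 6.6 kcal/mol too low. Now I compare the ends. End minus start comes to 0.2 kcal/mol, and the two count as level. C7 and C1 trade places: C7 is on the side of O3 in the starting form, C1 in the final form. C7 and C1 are alike in the drawing, so any gap between the ends comes from the shape of the rest.

I go to the axis. C6-N2 goes from 1.36 Å through 1.44 Å at the top of the barrier to 1.36 Å. The guess of 1.44 Å for the axis at the transition state met the computed value. The angle sum at N2 is 359° in the starting form, about 330° at the top of the barrier and 359° in the final form. I follow the turn itself. The torsion O3-C6-N2-C7 runs from about -5° through 61° at the top of the barrier to about 175°. At the top of the barrier the torsion angle O3-C6-N2-C1 comes to -61°; it is about -170° in the starting form and about 5° in the final form. At the top of the barrier both groups on N2 lean toward O3, one on each face of the carbonyl plane.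

I step over to the other bonds at C6. C6-O3 moves from 1.22 Å in the starting form to 1.22 Å at the top of the barrier and to 1.23 Å in the final form. At the top of the barrier C6-N5 measures 1.37 Å; it is 1.40 Å in the starting form and 1.40 Å in the final form. The potential imitates ωB97M-V in def2-TZVPD. In the starting form the tilt about N5-C6, counted from flat, is about 40°, at the top of the barrier about 20°, in the final form about 40°. Only one of the two paths over the top was computed.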